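`CC[C@@H:5](C)[c:2]1[n:3][o:6][c:7](=O)[o:4]1`

On the ring carbon C2 of `CC[C@@H:5](C)[c:2]1[n:3][o:6][c:7](=O)[o:4]1` sits a sec-butyl group, attached through its branching carbon C5. That carbon carries a hydrogen, a methyl group and an ethyl group, and it is a stereocentre as drawn. The ring is five-membered in size: going round from C2 come N3, O6, C7 and O4, and O4 closes back onto C2. N3 has no group of its own; its neighbours are C2, to which it is drawn with a double bond, and the ring oxygen O6. C7 sits between the two ring oxygens O6 and O4 and carries a carbonyl oxygen outside the ring.

One molecule goes in and two come out, with nothing added, and the scheme is `CC[C@@H:5](C)[c:2]1[n:3][o:6][c:7](=O)[o:4]1>>CC[C@@H:5](C)[N:3]=[C:2]=[O:4].O=[C:7]=[O:6]`. The ring opens at two places: N3-O6 breaks and C7-O4 breaks. C7 leaves with O6 and its carbonyl oxygen, O6-C7 rises to a double bond, and this fragment is carbon dioxide, `O=C=O`. In the same step, C5-C2 breaks and C5-N3 forms, which moves the sec-butyl group from the ring carbon onto the neighbouring nitrogen. C2-O4 rises to a double bond, and C2 ends up bonded to N3 and O4 and to nothing else. Counted as drawn, one bond forms and three break. The product `CC[C@@H:5](C)[N:3]=[C:2]=[O:4]` is sec-butyl isocyanate, with N3, C2 and O4 in a row as the isocyanate group. The hydrogen, the methyl group and the ethyl group all stay on C5, and the drawn configuration there carries over, with N3 in the place of C2.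

For this reaction's class there is a card, counted over 32 reactions that we computed ourselves; as drawn, each is a loss of carbon dioxide from a dioxazolone to an isocyanate (the Lossen type), and each has a path that joins its two ends; all of them start from a 1,4,2-dioxazol-5-one whose group at position 3 is bound through a saturated carbon or is a 2-bromophenyl, 2-furyl, oxazol-2-yl or pyridin-3-yl group, and have 7 to 13 non-hydrogen atoms in all; this reaction, of which the same holds, is not among them. At ωB97M-V/def2-TZVP//B3LYP-D3(BJ)/def2-SVP in the gas phase, all energies are electronic; a barrier counts from the minimum at the reactant end of the path. From 41.5 kcal/mol to 43.8 kcal/mol run the middle eight tenths of the card's barriers; their median, 42.3 kcal/mol, is what the card estimates for this reaction. Tried on its own members, each left out in turn, the median of the others misses the calculated barrier by 1.2 kcal/mol on the mean; 88% of these estimates lie within two kcal/mol. This reaction's calculated barrier is 40.9 kcal/mol. This barrier lies under the lower end of the span in which eight of ten of the card's barriers lie. The estimate came out 1.4 kcal/mol too high, a miss about as large as the card's mean error of 1.2 kcal/mol. At the saddle point, C5-N3: between 2.16 Å and 2.29 Å in eight of ten of the card's reactions, 2.21 Å in their median, which is the estimate, 2.22 Å in the calculation, 0.01 Å apart; C5-C2: between 1.53 Å and 1.62 Å in eight of ten of the card's reactions, 1.57 Å in their median, which is the estimate, 1.58 Å in the calculation, 0.01 Å apart; N3-O6: between 1.92 Å and 1.96 Å in eight of ten of the card's reactions, 1.93 Å in their median, which is the estimate, 1.94 Å in the calculation, 0.01 Å apart; C7-O4: between 2.15 Å and 2.25 Å in eight of ten of the card's reactions, 2.19 Å in their median, which is the estimate, 2.15 Å in the calculation, 0.04 Å apart. By how far its bonds have changed, this is a central transition state.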